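How much does the barrier of this step depend on the level of theory?

Start with the ring of atoms in which the bonds change, and with the step as drawn, `CS(=O)(=O)[C:3]([CH:5]=[CH2:1])=[CH2:4].COCC[CH:2]=[O:6]>>COCC[C@@H:2]1[CH2:1][CH:5]=[C:3](S(C)(=O)=O)[CH2:4][O:6]1`: at the saddle point the reacting atoms C1, C5, C3, C4, O6 and C2 form a ring of six atoms, and the shape is endo. The step drawn here, read from left to right, is a hetero-Diels-Alder reaction of a diene with a heterodienophile.

Now read the two partners. In the diene, C1 and C4 are the two ends, and the methylsulfonyl group stands on C3. In the aldehyde, C2 and O6 share the double bond, and the methoxyethyl chain stands on C2. Two bonds form: C1-C2 and C4-O6. C5-C3 rises to a double bond. C1-C5, C3-C4 and C2-O6 each drop to a single bond. The drawn product holds a ring of six atoms, with the methylsulfonyl group still on C3.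

The saddle point and the minima on both sides were optimised at B3LYP-D3(BJ)/def2-SVP in gas phase, and every other level is a single point on those geometries. That leaves two open questions. What does going to each of the other levels do to the barrier? And how high is the barrier at each level? To begin with the convention, unless something else is named, an energy here is an electronic energy at B3LYP-D3(BJ)/def2-SVP in the gas phase and a barrier is counted from the separated molecules.

Of the two other levels, take first the one with the same basis set, then the one with another functional and another basis set. With B3LYP-D3(BJ)/def2-SVP as the reference, B3LYP/def2-SVP//B3LYP-D3(BJ)/def2-SVP gives a barrier, counted from the separated molecules, that is 10.5 kcal/mol higher, in electronic energy in the gas phase. For the second of them, with B3LYP-D3(BJ)/def2-SVP as the reference, M06-2X/6-311+G(d,p)//B3LYP-D3(BJ)/def2-SVP gives a barrier, counted from the separated molecules, that is 6.0 kcal/mol higher, in electronic energy in the gas phase.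

Now the barriers themselves, starting from the reference. The saddle point of this step carries a barrier that comes to 15.2 kcal/mol in electronic energy above the separated molecules at B3LYP-D3(BJ)/def2-SVP in the gas phase. The first single point assigns it a barrier that comes to 25.7 kcal/mol in electronic energy above the separated molecules at B3LYP/def2-SVP//B3LYP-D3(BJ)/def2-SVP in the gas phase. The second single point assigns it a barrier that comes to 21.2 kcal/mol in electronic energy above the separated molecules at M06-2X/6-311+G(d,p)//B3LYP-D3(BJ)/def2-SVP in the gas phase.

What about the two ends of the step, the separated reactants and the product? The reference assigns the step a reaction energy that comes to -30.2 kcal/mol in electronic energy between the separate, relaxed molecules of the two sides at B3LYP-D3(BJ)/def2-SVP in the gas phase. The first single point gives it a reaction energy that comes to -24.8 kcal/mol in electronic energy between the separate, relaxed molecules of the two sides at B3LYP/def2-SVP//B3LYP-D3(BJ)/def2-SVP in the gas phase. The second single point gives it a reaction energy that comes to -32.0 kcal/mol in electronic energy between the separate, relaxed molecules of the two sides at M06-2X/6-311+G(d,p)//B3LYP-D3(BJ)/def2-SVP in the gas phase.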